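Let us start with what is drawn on the board. The methyl member is `COC(C)(C)C`, the hydrogen member is `COC(C)C`, and the step we follow is `C[C:7](C)([O:8][CH3:5])[CH3:9]>>C[C:7](C)=[O+:8][CH2-:5].[CH4:9]`. In both ethers O8 links the methoxy carbon C5 to C7. C7 carries the methyl carbon C9 that leaves. C9 picks up H5 from C5 and departs as `[CH4:9]`. As drawn, C9-H5 forms, while C5-H5 breaks and C7-C9 breaks. What remains has a formal positive charge on O8 and a formal negative charge on C5, as in `[CH2-:5][O+:8]=[C:7](C)C` and `[CH2-:5][O+:8]=[CH:7]C`. The one group that we change sits on C7 itself, an atom that gives up a bond: a further methyl group in one ether, a hydrogen in the other.

What would one anticipate from the structures alone? The forecaster reasoned that C7 would flatten and take on cationic character as its bond to C9 stretches. It reasoned that the positive charge drawn on O8 would be shared with C7. An extra alkyl group on such a centre should stabilise the transition state against the reactant. The forecaster thought that the crowded tertiary carbon would also have weaker bonds to its methyl groups. The transfer of H5 and the charge growing on C5 were expected to be unchanged between the two ethers. The forecaster judged that the charge would lie mainly on O8, so the response to the group on C7 should stay limited. It expected the methyl member to have the lower barrier.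

Before any energy goes on the board, our convention: the level is ωB97M-V/def2-TZVP//B3LYP-D3(BJ)/def2-SVP in the gas phase and the energies are given in electronic energy, unless something else is named; a barrier is counted from the minimum at the reactant end of the path. On the order of the two barriers, the blind forecast that the methyl member would have the lower barrier holds: the barrier in electronic energy above the minimum at the reactant end of the path at ωB97M-V/def2-TZVP//B3LYP-D3(BJ)/def2-SVP in the gas phase for the methyl member, 92.3 kcal/mol, is lower than that for the hydrogen member, 94.8 kcal/mol. For the size of the gap itself: the blind forecast of 4.0 kcal/mol for the gap by which the methyl member would lie below the other, both barriers taken in electronic energy above the minimum at the reactant end of the path at ωB97M-V/def2-TZVP//B3LYP-D3(BJ)/def2-SVP in the gas phase, came out 1.5 kcal/mol too large, which counts as a hit. From one ether to the other, the calculation finds that the barrier in electronic energy above the minimum at the reactant end of the path at ωB97M-V/def2-TZVP//B3LYP-D3(BJ)/def2-SVP in the gas phase of the methyl member lies 2.5 kcal/mol below that of the hydrogen member.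

Now we look at each saddle point, and for that we note that bond orders are Wiberg bond orders in the IAO basis, at B3LYP-D3(BJ)/def2-SVP. We ask about the hydrogen in flight between C5 and C9: C9-H5 and C5-H5 are about equally far along at the transition state of the methyl member. As for the place of the saddle point along the path, the transition state is central in both members. Going through the bonds side by side, the two members are about the same in the mean share of their change in bond order that the three forming and breaking bonds have made, the share of its change in bond order that C9-H5 has made, the share of its change in bond order that C5-H5 has made, the share of its change in bond order that C7-C9 has made and the synchronicity, all at the transition state. Where does the step end? In the computed end points, the reaction energy in electronic energy between the minima at the two ends of the path at ωB97M-V/def2-TZVP//B3LYP-D3(BJ)/def2-SVP in the gas phase for the hydrogen member, 75.8 kcal/mol, is higher than that for the methyl member, 68.7 kcal/mol.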